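Which bonds change in `C/[C:9](=[CH:4]/[C:6](c1ncco1)=[O:2])[O:5][SiH:8](C)C>>C[C:9](/[CH:4]=[C:6](/c1ncco1)[O:2][SiH:8](C)C)=[O:5]`, and how high is the barrier of this step? In the reactant `C/[C:9](=[CH:4]/[C:6](=[O:2])c1ncco1)[O:5][SiH:8](C)C`, Si8 sits on O5 and carries one hydrogen and two methyl groups. O5 is joined to C9, which also bears a methyl group and a double bond to C4. C4 carries one hydrogen and links C9 to C6. C6 bears the carbonyl oxygen O2 and an oxazole substituent, attached through the ring carbon that lies between the ring nitrogen and the ring oxygen. That substituent is a five-membered ring of three carbons, one nitrogen and one oxygen, and none of its bonds is among those that change. The step drawn here, read from left to right, is a 1,5-shift of a silyl group between the two oxygens of a silyl enol ether of a 1,3-dicarbonyl compound.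

The chain O5, C9, C4, C6, O2 holds every change, and its two ends are the oxygens. At one end O2-Si8 forms, and at the other O5-Si8 breaks. Inside the chain, C9-O5 rises to a double bond and O2-C6 drops to a single bond. C6-C4 rises to a double bond, and C4-C9 drops to a single bond. The product `C[C:9](=[O:5])/[CH:4]=[C:6](\[O:2][SiH:8](C)C)c1ncco1` has Si8 on O2 and a double bond between C6 and C4, which leaves C6 bearing O2, C4 and the oxazole ring. C9 is now a ketone carbon with O5 as its carbonyl oxygen. Both molecules are neutral and have the same atoms, which makes them isomers.

Both barriers are electronic energies in the gas phase, counted from the reactant at its lowest located minimum, on geometries from B3LYP-D3(BJ)/def2-SVP. Between B3LYP/def2-SVP and B3LYP-D3(BJ)/def2-SVP this step's barrier moves by 0.0 kcal/mol: from 8.0 kcal/mol to 8.0 kcal/mol. In its class, 49 steps computed alike, the same change comes to -0.3 kcal/mol in the median and to between -0.8 kcal/mol and +0.5 kcal/mol in eight of ten: this step lies inside that span. A small median move, -0.3 kcal/mol: on a next step of this class computed alike allow for 0.8 kcal/mol around the barrier at B3LYP/def2-SVP with the median added: so near the sum came to the barrier at B3LYP-D3(BJ)/def2-SVP in eight of ten or more of these steps. This step's own sum, 7.7 kcal/mol, misses its barrier at B3LYP-D3(BJ)/def2-SVP by 0.3 kcal/mol: within the allowance.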